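The first molecule, `N#C[C:2]#[N+:8][O-:5]`, is a chain in which a cyano group sits on C2, and C2 is joined to N8, which bears the formal positive charge and carries the negatively charged O5. The second, `CN(C)/[CH:3]=[CH:6]/C=O`, has a double bond between C3 and C6, with a dimethylamino group on C3 and an aldehyde group on C6. In the product `CN(C)[C@@H:3]1[O:5][N:8]=[C:2](C#N)[C@H:6]1C=O` the new bonds C2-C6 and O5-C3 have closed a ring.

How easily would these two meet? The forecaster reasoned that the amino group pushes electron density toward C6 while the aldehyde pulls it, so that C6 should be the nucleophilic end. It reasoned that the cyano group concentrates the empty orbital of the first molecule on C2. With so favourable a pairing of C2 and C6, the barrier was expected to be low for a cycloaddition.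

What should the step release? The forecaster argued that two pi bonds become two sigma bonds and that the charge separation of the chain is given up. It thought that some of this gain would be spent on destroying the conjugation of the second molecule, and that the gain would still prevail.

A convention comes before any energy: unless something else is named, an energy here is an electronic energy at ωB97M-V/def2-TZVP on geometries from B3LYP-D3(BJ)/def2-SVP in the gas phase, and a barrier is counted from the separated molecules. The saddle point has the reacting atoms in a ring of five, and the calculation places it at an 8.9 kcal/mol barrier in electronic energy above the separated molecules at ωB97M-V/def2-TZVP//B3LYP-D3(BJ)/def2-SVP in the gas phase. The blind forecast of 7.0 kcal/mol for the barrier in electronic energy above the separated molecules at ωB97M-V/def2-TZVP//B3LYP-D3(BJ)/def2-SVP in the gas phase was 1.9 kcal/mol too low, which counts as a hit. On the energy of the whole step, the blind forecast of -43.0 kcal/mol for the reaction energy in electronic energy between the separate, relaxed molecules of the two sides at ωB97M-V/def2-TZVP//B3LYP-D3(BJ)/def2-SVP in the gas phase was 0.1 kcal/mol too high, which counts as a hit.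

What does the kind of energy do to this number? For the zero-point energy, going from electronic energy to electronic energy with zero-point energy at B3LYP-D3(BJ)/def2-SVP in the gas phase moves the barrier, counted from the separated molecules, by 0.1 kcal/mol, which counts as about the same. With thermal terms, going from electronic energy to enthalpy at B3LYP-D3(BJ)/def2-SVP in the gas phase moves the barrier, counted from the separated molecules, by 0.4 kcal/mol, which counts as about the same.

The free energy of activation is the difference in free energy between the saddle point and the starting molecules, with thermal and entropic terms included at a chosen temperature and standard state. Here going from electronic energy to free energy (harmonic, 1 atm) at B3LYP-D3(BJ)/def2-SVP in the gas phase raises the barrier, counted from the separated molecules, by 10.7 kcal/mol. Treating the low modes separately leads to a 20.3 kcal/mol barrier in free energy (low modes after Grimme, 1 atm) above the separated molecules at ωB97M-V/def2-TZVP//B3LYP-D3(BJ)/def2-SVP in the gas phase. At the other standard state the same treatment leaves an 18.4 kcal/mol barrier in free energy (low modes after Grimme, 1 M) above the separated molecules at ωB97M-V/def2-TZVP//B3LYP-D3(BJ)/def2-SVP in the gas phase.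

What do other levels make of the same geometries? Side by side, keeping the structures of the saddle point and of the minima on both sides as B3LYP-D3(BJ)/def2-SVP gave them, the barrier in electronic energy above the separated molecules in the gas phase is 5.4 kcal/mol at B3LYP-D3(BJ)/def2-SVP, 6.8 kcal/mol at B3LYP-D3(BJ)/def2-TZVP, 8.2 kcal/mol at M06-2X/6-31G(d) and 8.9 kcal/mol at ωB97M-V/def2-TZVP.

Last comes the medium. For one model of acetonitrile, going from the gas phase to the SMD (solvation model based on density) continuum model of acetonitrile at B3LYP-D3(BJ)/def2-SVP, in electronic energy, moves the barrier, counted from the separated molecules, by 0.1 kcal/mol, which counts as about the same. For toluene, going from the gas phase to the SMD (solvation model based on density) continuum model of toluene at B3LYP-D3(BJ)/def2-SVP, in electronic energy, raises the barrier, counted from the separated molecules, by 1.1 kcal/mol.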